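In `COCc1ccc[n:3]c1`, the ring nitrogen N3 bears no substituent and has a ring carbon with hydrogen on either side. The methoxymethyl group sits on the ring carbon next to one of those two. In `CO[CH2:8][Br:7]`, C8 is a methylene carbon whose two neighbours other than hydrogen are Br7 and the oxygen of a methoxy group. The whole change is written `COCc1ccc[n:3]c1.CO[CH2:8][Br:7]>>COCc1ccc[n+:3]([CH2:8]OC)c1.[Br-:7]`. N3-C8 forms and C8-Br7 breaks. The products as drawn are a ring cation with its positive charge on N3 and a bromide anion. As drawn, from left to right, this step is a Menshutkin-type alkylation of an azine at nitrogen by an alkyl halide.

From these structures one would expect the methoxy oxygen on C8 to help carry the positive charge that should build at C8 as the bond to Br7 stretches. The forecaster reasoned that this should push the substitution toward its dissociative end. It expected one concerted passage with one transition state and no intermediate. The forecaster concluded that loss of C8-Br7 should run ahead of the formation of N3-C8. The forecaster argued that separating charges from neutral partners should cost energy, and that the ion pair should lie not strongly below the complex. It judged that the transition state should therefore sit centrally on the path. The forecaster reasoned that a good leaving group, the oxygen on C8 and a moderately good nitrogen nucleophile should all ease the barrier.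

For the energies that now come in, unless something else is named, an energy here is an electronic energy at B3LYP-D3(BJ)/ma-def2-SVP (with p functions on hydrogen) in a conductor-like polarizable continuum model of acetonitrile, and a barrier is counted from the complex of the two partners; the geometries were optimised in that medium too. For the two bonds, by bond order is meant the Wiberg bond order in the IAO basis. In how many stages does the path run? The blind forecast that the path would run in one stage holds: the path has a single stage.

The atoms to follow along it are N3, C8 and Br7. 24% into the stretch of the path in which the bonds change, the electronic energy at B3LYP-D3(BJ)/ma-def2-SVP (with p functions on hydrogen) in a conductor-like polarizable continuum model of acetonitrile stands at 3.6 kcal/mol above the complex of the two partners; N3-C8 is 2.60 Å long (bond order 0.08), C8-Br7 is 2.44 Å long (0.51).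

Where does the transition state lie? The transition state lies at 34% of the stretch of the path in which the bonds change. The blind forecast that the transition state would be central does not hold: judged by how far the bond changes have come, the transition state is early. For this step the calculation yields a barrier in electronic energy above the complex of the two partners at B3LYP-D3(BJ)/ma-def2-SVP (with p functions on hydrogen) in a conductor-like polarizable continuum model of acetonitrile that comes to 4.0 kcal/mol. Beside it stands a barrier in electronic energy above the complex of the two partners at ωB97M-V/def2-TZVP//B3LYP-D3(BJ)/ma-def2-SVP (with p functions on hydrogen) in a conductor-like polarizable continuum model of acetonitrile that comes to 7.3 kcal/mol. Concerning the barrier, the blind forecast of 14.0 kcal/mol for the barrier in electronic energy above the complex of the two partners at B3LYP-D3(BJ)/ma-def2-SVP (with p functions on hydrogen) in a conductor-like polarizable continuum model of acetonitrile was 10.0 kcal/mol too high.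

Do the two bonds change together or one after the other? C8-Br7 is half changed at 32% of the stretch of the path in which the bonds change; N3-C8 is half changed at 66% of that stretch. Regarding their sequence, the blind forecast that C8-Br7 would change before N3-C8 along the path holds: along the path N3-C8 lags behind C8-Br7.

Back at C8, the atoms to follow are again N3 and Br7. 97% into the stretch of the path in which the bonds change, the electronic energy at B3LYP-D3(BJ)/ma-def2-SVP (with p functions on hydrogen) in a conductor-like polarizable continuum model of acetonitrile stands at 14.3 kcal/mol below the complex of the two partners; N3-C8 is 1.64 Å long (bond order 0.79), C8-Br7 is 3.31 Å long (0.02). At 97% of that stretch the path is not yet at its end: the energy there lies 9.2 kcal/mol above the minimum at the product end of the path. The calculation finds a reaction energy in electronic energy between the minima at the two ends of the path at B3LYP-D3(BJ)/ma-def2-SVP (with p functions on hydrogen) in a conductor-like polarizable continuum model of acetonitrile that comes to -23.5 kcal/mol. At this level the ion pair lies further below the complex than the forecaster expected.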